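`C[C:1](=O)[C:2](C)=[C:6](N)[NH2:7]`

C1-N7, C1-C2, C6-N7 and C6-C2 are the bonds at stake in `C[C:1](=O)[C:2](C)=[C:6](N)[NH2:7]>>C[C:1](=O)[NH2:7].C[C:2]#[C:6]N`. The bonds that change in this step: a carbon-nitrogen bond forms, a carbon-carbon bond breaks, a carbon-nitrogen bond breaks and a carbon-carbon double bond becomes a triple bond; the members of its class, steps that start from one molecule, drawn from a public data set and recomputed here, share this pattern. Membership goes by the changing bonds and by which of them share an atom, not by what else the molecule bears; the largest member has 10 non-hydrogen atoms.

What is the starting molecule? It is an open-chain ketone with no ring. C1 is the carbonyl carbon: it bears the oxygen and a methyl group and is bonded to C2. C2 carries a second methyl group and stands in a double bond to C6. C6 carries two amino groups, and the nitrogen of one of them is N7.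

Which atoms change partners? N7 passes from one carbon to the other: C6-N7 breaks and C1-N7 forms, joining the amino nitrogen to the carbonyl carbon. C1-C2 breaks, and this parts the molecule in two. At the saddle point the reacting atoms C1, C2, C6 and N7 form a ring of four atoms.

What comes out? Two molecules do. One is acetamide, whose C1 now bears N7 in place of C2. In the other, C6-C2 rises to a triple bond, with the methyl group on C2 and the remaining amino group on C6.

The two barriers are taken from the minimum at the reactant end of the path; one level serves throughout, B3LYP-D3(BJ)/def2-SVP in the gas phase, for geometries and harmonic frequencies too; in this class one molecule passes through the saddle point. The zero-point energy is the vibrational energy left at absolute zero; the saddle point's share less the starting point's is added to the electronic barrier. -2.9 kcal/mol: that is the correction of this step, whose barrier is 77.7 kcal/mol in electronic energy and 74.8 kcal/mol with zero-point energy. 50 steps counted for the class: a median correction of -2.8 kcal/mol, four in five between -3.8 kcal/mol and -2.2 kcal/mol; this step's correction lies inside that range. A margin of 1.0 kcal/mol around the electronic barrier less 2.8 kcal/mol took in at least four in five of these steps: keep it for a further step. The rule's answer for this step is 74.9 kcal/mol, the calculated barrier 74.8 kcal/mol; they part by 0.1 kcal/mol: inside the margin.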